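I start with the drawing: `[CH2:2]=[CH2:1].C1CC1[C:3](=[O:4])[O:5][OH:7]>>[CH2:2]1[CH2:1][O:7]1.C1CC1[C:3]([OH:4])=[O:5]`. C1 and C2 bear hydrogens alone, and each is bonded to the other in `C=C`. In `[O:4]=[C:3]([O:5][OH:7])C1CC1` a cyclopropyl ring stands on C3. C3 also bears O4 and O5. O4 is the carbonyl oxygen. O5 links C3 to O7, and O7 carries H7. So O7 is the atom that moves across, and H7 must find a new partner.

As drawn, from left to right, this step is an epoxidation of an alkene by a peracid (the Prilezhaev reaction).

I list the changes. Three bonds form: C2-O7, C1-O7 and H7-O4. Two break: O7-H7 and O7-O5. C2-C1 drops to a single bond. O5-C3 rises to a double bond. C3-O4 drops to a single bond.

What would one expect from these structures? The forecaster reasoned that nothing on C1 or C2 would lower the barrier. It thought the cyclopropyl ring too weak a donor to make the peroxide oxygen much more electrophilic, a mistaken premise, since a donor makes that oxygen less electrophilic and it takes an acceptor to make it more so. From that it guessed a figure for the barrier. H7 was expected to stay on O7 at the transition state and to reach O4 once the ring had largely formed. So C1-O7 should change before H7-O4. The forecaster concluded that the transition state would be early, since the carbon-oxygen distances should still be long there. It also reasoned that the hydrogen shift would be a distinct event on the far side, so the path should run in two stages.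

Now I turn to the calculation. Here the level is B3LYP-D3(BJ)/def2-SVP in the gas phase, energies are told in electronic energy and a barrier is measured from the complex of the two partners, save where something else is named. The bond orders are of Wiberg's kind, in the IAO basis and the charges are IAO charges.

I fix my eye on O7 and H7: at 1% of the stretch of the path in which the bonds change, the electronic energy at B3LYP-D3(BJ)/def2-SVP in the gas phase is 7.9 kcal/mol above the complex of the two partners, with C2-O7 at 2.47 Å (bond order 0.05), C1-O7 at 2.47 Å (0.05), H7-O4 at 1.73 Å (0.10), O7-H7 at 0.99 Å (0.74), O7-O5 at 1.46 Å (0.93).

Where does the transition state lie? The transition state lies at 48% of the stretch of the path in which the bonds change.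

How far have the bonds gone there? The blind forecast that the transition state would be early holds: the several forming and breaking bonds have made 31% of their change in bond order at the transition state, on average: by that measure (under 40% early, over 60% late) it is early; where it lies on the way, in per cent of the stretch, is another measure.

And H7-O4 against its neighbours? C2-O7 is further along than H7-O4 at the transition state, and O7-O5 is further along than H7-O4 at the transition state.

How high is the climb? The calculation gives a 29.6 kcal/mol barrier in electronic energy above the complex of the two partners at ωB97M-V/def2-TZVP//B3LYP-D3(BJ)/def2-SVP in the gas phase. The path itself has a 20.6 kcal/mol barrier in electronic energy above the complex of the two partners at B3LYP-D3(BJ)/def2-SVP in the gas phase. The blind forecast of 16.0 kcal/mol for the barrier in electronic energy above the complex of the two partners at B3LYP-D3(BJ)/def2-SVP in the gas phase proved 4.6 kcal/mol too low.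

Do the bonds change together or one after the other? Along the path C2-O7 and C1-O7 change together, and along the path H7-O4 and O7-H7 change together.

Which comes sooner, the peroxide bond or the bond from O7 to hydrogen? Along the path O7-O5 changes before O7-H7.

On the sequence of the two bonds that the forecast paired, the blind forecast that C1-O7 would change before H7-O4 along the path has the numbers leaning in its favour: they put C1-O7 ahead, though not by enough on every measure for a firm call.

The forecast that the path would run in two stages does not hold: along the path the bonds change in one stage.

I return to O7 and its bonds: at 73% of the stretch of the path in which the bonds change, the electronic energy at B3LYP-D3(BJ)/def2-SVP in the gas phase is 13.0 kcal/mol above the complex of the two partners, with C2-O7 at 1.80 Å (bond order 0.64), C1-O7 at 1.81 Å (0.63), H7-O4 at 1.44 Å (0.29), O7-H7 at 1.11 Å (0.57), O7-O5 at 2.07 Å (0.22).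

At 73% of that stretch the path is not yet at its end: the energy there lies 69.3 kcal/mol above the minimum at the product end of the path. The step carries a -56.3 kcal/mol reaction energy in electronic energy between the minima at the two ends of the path at B3LYP-D3(BJ)/def2-SVP in the gas phase.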